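Start with what you can read off the drawing, `O=C(C1CC1)[CH:9]=[CH2:8].C1CC1[C:3](=[O:6])[O:5][OH:4]>>O=C(C1CC1)[C@@H:9]1[CH2:8][O:4]1.C1CC1[C:3]([OH:6])=[O:5]`. C9 carries a carbonyl group, and that carbonyl carbon carries a cyclopropyl ring. C8 is a plain methylene end, joined to C9 by the double bond. What sits on the other partner? O4 is the terminal oxygen of the peroxide chain and holds H4. O5 links O4 to C3, and C3 carries the carbonyl oxygen O6 and a second cyclopropyl ring.

Which bonds must change? C8-O4, C9-O4 and H4-O6 form, and O4-H4 and O4-O5 break. C8-C9 drops to a single bond, C3-O6 drops to a single bond, and O5-C3 rises to a double bond.

As drawn, from left to right, this step is an epoxidation of an alkene by a peracid (the Prilezhaev reaction).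

What could you work out from this alone? From the structures one would expect all these changes to run through a single transition state, with no intermediate on the path. The forecaster reasoned that the oxygen transfer would be electrophilic and that the carbonyl group on C9 would withdraw electron density from the double bond, so the barrier should stand above that of a plain alkene. The forecaster expected O4 to reach C8 before C9, mistaking C8 for the less deactivated carbon, though as the β carbon of an enone it is the electron-poor end of the double bond. The forecaster concluded that the transition state would be central, with the heavy atoms only partly reorganised.

Now you follow the path from the reactant end. Unless the sentence names something else, read every energy as electronic energy at B3LYP-D3(BJ)/def2-SVP in the gas phase and every barrier as measured from the complex of the two partners. By bond order is meant the Wiberg bond order in the IAO basis, by charge the IAO charge.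

Look at O4 and its distances to C8 and C9. The point at 1% of the stretch of the path in which the bonds change has an electronic energy at B3LYP-D3(BJ)/def2-SVP in the gas phase of 11.6 kcal/mol above the complex of the two partners, with 2.38 Å for C8-O4 (bond order 0.06), 2.49 Å for C9-O4 (0.04), 1.69 Å for H4-O6 (0.11), 1.00 Å for O4-H4 (0.74), 1.46 Å for O4-O5 (0.92).

Where does the transition state lie? The transition state lies at 43% of the stretch of the path in which the bonds change.

How high is the barrier? The calculation gives a barrier of 33.5 kcal/mol at ωB97M-V/def2-TZVP//B3LYP-D3(BJ)/def2-SVP in the gas phase, in electronic energy, above the complex of the two partners. Beside it stands a barrier of 23.9 kcal/mol at B3LYP-D3(BJ)/def2-SVP in the gas phase, in electronic energy, above the complex of the two partners. The blind forecast of 22.0 kcal/mol for the barrier in electronic energy above the complex of the two partners at B3LYP-D3(BJ)/def2-SVP in the gas phase proved 1.9 kcal/mol too low, which counts as a hit.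

Its position in terms of bond orders comes next. The blind forecast that the transition state would be central does not hold: early or late is judged here by the bond orders: on average the several forming and breaking bonds have come 30% of their way at the transition state (early under 40%, late over 60%), which makes it early; the place on the way, in per cent of the stretch, is a second measure.

How many stages does the path have? The blind forecast that the path would run in one stage holds: the path has a single stage.

Do the bonds change together or one after the other? Along the path O4-H4 lags behind O4-O5. Now take the pair C8-O4 and C9-O4. The blind forecast that C8-O4 would change before C9-O4 along the path has the numbers leaning in its favour: they put C8-O4 ahead, though not by enough on every measure for a firm call. And the two bonds at H4? Along the path H4-O6 and O4-H4 change together.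

Turn now to O4-O5 and to H4 between O4 and O6. The point at 75% of the stretch of the path in which the bonds change has an electronic energy at B3LYP-D3(BJ)/def2-SVP in the gas phase of 9.8 kcal/mol above the complex of the two partners, with 1.61 Å for C8-O4 (bond order 0.78), 1.85 Å for C9-O4 (0.62), 1.33 Å for H4-O6 (0.39), 1.20 Å for O4-H4 (0.46), 2.13 Å for O4-O5 (0.15).

From the point at 75% of that stretch the energy has 59.0 kcal/mol yet to fall to the minimum at the product end of the path. The whole step comes with a -49.2 kcal/mol reaction energy at B3LYP-D3(BJ)/def2-SVP in the gas phase, in electronic energy, between the minima at the two ends of the path.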